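`C1CC1[NH2+:9][BH3-:5].c1coc([CH:2]=[O:3])n1>>C1CC1[NH:9][BH2:5].c1coc([CH2:2][OH:3])n1` is the oxazol-2-yl member; `C1CC1[NH2+:9][BH3-:5].CCC[CH:2]=[O:3]>>C1CC1[NH:9][BH2:5].CCC[CH2:2][OH:3]` is the propyl member. One class holds both reactions shown: taken from left to right as drawn, either one is a transfer of two hydrogens from an amine borane to a carbonyl group.

The single change between the two structures: the group on C2, a ring in the oxazol-2-yl member and a chain in the propyl member. The bond changes are the same in both, so they go down once. Left-hand side, two molecules: the amine borane, where N9 carries the cyclopropyl ring and H9, B5 carries H5, N9 has a formal plus and B5 a formal minus; and the aldehyde, with C2 double-bonded to O3. Right-hand side, two neutral molecules: the alcohol, and the boron-nitrogen molecule that no longer has H9 or H5. H9-O3 forms and H5-C2 forms; H9-N9 breaks and B5-H5 breaks; C2-O3 drops to a single bond. The varied group sits directly on C2 on both sides, so it is on an atom whose bonds change and next to O3. In the oxazol-2-yl member C2 is bonded to the five-membered ring at the carbon between ring oxygen and ring nitrogen; in the propyl member, to the methylene end of a three-carbon chain. On neither side does the group share a molecule with N9 or B5.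

The structures of reactants and products were optimised once, in the gas phase, and both media use them; for both members the reaction energy is taken between the separate, relaxed molecules of the two sides, right-hand side less left-hand side; the level B3LYP-D3(BJ)/def2-SVP and electronic energy are common to the four reaction energies; which member has the lower, that is the more negative, reaction energy is said only for differences above 1.0 kcal/mol. The reaction energies in the gas phase are -22.5 kcal/mol (the oxazol-2-yl member) and -20.2 kcal/mol (the propyl member); the two differ by 2.3 kcal/mol, with the oxazol-2-yl member the lower. The oxazol-2-yl member's reaction energy in a conductor-like polarizable continuum model of acetonitrile amounts to -13.7 kcal/mol, the propyl member's to -12.3 kcal/mol; the difference comes to 1.4 kcal/mol, and the lower value belongs to the oxazol-2-yl member. The difference, the propyl member's reaction energy less the oxazol-2-yl member's, is what a formal exchange would cost or give: the propyl member's reaction forwards together with the oxazol-2-yl member's backwards. The oxazol-2-yl member's reaction energy shifts by +8.8 kcal/mol between the gas phase and the conductor-like model of acetonitrile; the propyl member's shifts by +7.9 kcal/mol; the difference was +2.3 kcal/mol and becomes +1.4 kcal/mol: a change of 0.9 kcal/mol. From 249 reactions of this class 271 pairs were formed and counted: by size, reaction energies shift by 10.4 kcal/mol in the median and differences change by 0.6 kcal/mol; eight in ten differences change by no more than 1.3 kcal/mol; ranking is possible in the gas phase for 198 pairs: in the conductor-like model of acetonitrile the ranking comes out the same in 183, opposite in 1, too close to call in 14; that count includes this pair. If the pair is a new one of this class, the difference in the gas phase serves as the estimate in the conductor-like model of acetonitrile, to within 1.3 kcal/mol eight times out of ten; the lower member stays the lower in 183 of 198 pairs that can be ranked; single reaction energies are shifted at least twice as much, 10.4 kcal/mol against 0.6 kcal/mol in the median; the counts compare one setting with the other and give no verdict on the continuum model. Held against that rule, this pair's difference changes by 0.9 kcal/mol, within the rule's 1.3 kcal/mol; the ranking is the same both times: the oxazol-2-yl member lies lower in the gas phase and in the conductor-like model of acetonitrile.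

How often such an estimate holds was counted on some computed cases of the class; for further cases it may hold less often.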